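`O=[C:8]([CH3:5])[C@H:2]1CN1`

Let us take this one slowly, and you can keep the drawing in front of you. Begin with the ring of atoms in which the bonds change: C2, C8, C5 and H5, four atoms in all at the transition state. The reactant is `O=[C:8]([CH3:5])[C@H:2]1CN1`. C8 is the carbonyl carbon. On one side it carries the methyl carbon C5, which holds H5. On the other side it carries C2, a carbon of the three-membered ring that also contains nitrogen.

What has to happen? Read the whole reaction, `O=[C:8]([CH3:5])[C@H:2]1CN1>>O=[C:8]=[CH2:5].C1N[CH2:2]1`. The C5-H5 bond breaks. The C2-H5 bond forms. The C8-C2 bond breaks. The C5-C8 bond rises to a double bond. You end with two molecules, `C=C=O` and `C1[CH2:2]N1`, and the hydrogen that began on the methyl group now stands on C2.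

That leaves you with questions that the drawing alone leaves open. Where on the path does the transition state lie? How high is it? At that point, has the hydrogen let go of C5 to the same degree as it has taken hold of C2? And does the path have one stage or several?

Two conventions, and then we walk. For the bonds, bond orders are Wiberg bond orders in the IAO basis. For the energies, the level is B3LYP-D3(BJ)/def2-SVP in the gas phase and the energies are given in electronic energy, unless something else is named; a barrier is counted from the minimum at the reactant end of the path.

Start with the shape of the whole journey: the path has a single stage. Now the position of the top: the transition state lies at 36% of the stretch of the path in which the bonds change. How does that place look when you ask the bonds themselves? Here judged by how far the bond changes have come, the transition state is central.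

And the hydrogen at the top? Look at its two partners, C5 and C2: at the transition state, C5-H5 is further along than C2-H5.

How high is the top? For the saddle point the calculation finds a barrier of 89.2 kcal/mol in electronic energy above the minimum at the reactant end of the path at B3LYP-D3(BJ)/def2-SVP in the gas phase. A second level on the same geometry yields a barrier of 91.2 kcal/mol in electronic energy above the minimum at the reactant end of the path at ωB97M-V/def2-TZVP//B3LYP-D3(BJ)/def2-SVP in the gas phase.

Now walk past the top and stop in the middle of the stretch. Look at three things there: how close H5 stands to C2, how distant it is from C5, and what remains between C8 and C2. You find that at 50% of the stretch of the path in which the bonds change the electronic energy at B3LYP-D3(BJ)/def2-SVP in the gas phase is 82.1 kcal/mol above the minimum at the reactant end of the path, with C2-H5 at 1.15 Å (bond order 0.62), C5-H5 at 1.86 Å (0.06), C8-C2 at 1.90 Å (0.35).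

What is there still to watch? Keep your eye on the distance between C8 and C2, the link between the two fragments, and on the bond order of the new bond to hydrogen. Read the energy as well, and set it beside the figure you have just seen. Close to the product end of the stretch, at 95% of that stretch the energy is 54.0 kcal/mol, with C2-H5 at 1.08 Å (bond order 0.86), C5-H5 at 2.00 Å (0.01), C8-C2 at 2.39 Å (0.07).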